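`N[C:6](=[O:7])[NH:4][CH2:9]O`

The single change lies in the group on C9: a hydroxy group in `NC(=O)NCO`, a methyl group in `CCNC(N)=O`. Everything else in the two ureas is drawn alike. With labels, the hydroxy member reacts as `N[C:6](=[O:7])[NH:4][CH2:9]O>>[H]/[N:4]=[C:6](/N)[O:7][CH2:9]O` and the methyl member as `C[CH2:9][NH:4][C:6](N)=[O:7]>>[H]/[N:4]=[C:6](/N)[O:7][CH2:9]C`. In the reactant, C9 is bonded to N4; in the product, it is bonded to O7. Between these two structures C9-O7 forms and C9-N4 breaks, and the reacting atoms C9, N4, C6 and O7 make a ring of four atoms at the saddle point. The varied group therefore sits directly on the atom that exchanges one bond for another. How high is the barrier of each member? What happens to the two bonds at C9 when the group is changed?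

For what follows, energies are given in electronic energy at B3LYP-D3/TZVP in the gas phase, unless something else is named, and a barrier is counted from the reactant as the data set optimised it on its own. The energies are the RGD1 data set's own, at B3LYP-D3/TZVP; the set assigned each saddle point to its reaction with a trained classifier and reports no path followed from any of them at a DFT level; bond orders and charges are ours, at B3LYP-D3(BJ)/def2-SVP on the data set's geometries. For the pair, the calculation finds that going from the methyl member to the hydroxy member lowers the barrier in electronic energy at B3LYP-D3/TZVP in the gas phase (above the reactant as the data set optimised it on its own) by 6.6 kcal/mol, from 71.8 kcal/mol to 65.2 kcal/mol.

The two saddle points are now set side by side, and bond orders are Wiberg bond orders in the IAO basis, at B3LYP-D3(BJ)/def2-SVP on the data set's geometries. The varied group stands on C9. The bond to ask about next is C9-N4, the one that breaks. The optimised geometries show that C9-N4 at the transition state of the hydroxy member, 2.38 Å, is longer than that bond at the transition state of the methyl member, 2.24 Å. The partner bond at the same carbon is C9-O7, the one that forms, and here the two members are about the same in the C9-O7 distance and the mean share of their change in bond order that the two forming and breaking bonds have made, all at the transition state. Which of the two bonds has made the greater share of its change within each member? In the hydroxy case, C9-N4 is further along than C9-O7 at the transition state of the hydroxy member; likewise, at the transition state of the methyl member, C9-N4 is further along than C9-O7. How evenly do the bonds change? By the computed bond orders, the synchronicity at the transition state of the methyl member, 0.75, is larger than that at the transition state of the hydroxy member, 0.59. On the position of the saddle point between the two sides, the transition state is central in both members. For the product side, the reaction energy in electronic energy at B3LYP-D3/TZVP in the gas phase (between the molecules of the two sides, each as the data set optimised it on its own) for the hydroxy member, 18.1 kcal/mol, is lower than that for the methyl member, 21.6 kcal/mol. Does the C9-N4 distance at the transition state go along with the barrier in this pair? In this pair the lower barrier in electronic energy at B3LYP-D3/TZVP in the gas phase goes with the longer C9-N4 distance at the transition state.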